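What does this step do to its bonds, and what does its barrier say for a further step of the same class?

On the left of `O=[N+]([O-])c1ccc(/[N:3]=[CH:6]/[CH:2]=[N+:1]=[N-:7])cc1>>O=[N+]([O-])c1ccc(-[n:3]2[n:7][n:1][cH:2][cH:6]2)cc1`, the imine nitrogen N3 carries a benzene ring with a nitro group para to it, and the terminal nitrogen N7 belongs to the diazo group. As drawn, from left to right, this step is a ring closure of an alpha-diazoimine to a 1,2,3-triazole.

The reactant holds an open chain of five atoms: N3, C6, C2, N1 and N7. N3 is doubly bonded to C6, which carries one hydrogen and is joined by a single bond to C2. C2 also carries one hydrogen and is doubly bonded to N1, the central nitrogen of the diazo group. N1 bears the formal positive charge, and N7 bears the formal negative charge. N3 and N7 are the two ends of the chain. N3-N7 forms, so a ring closes. N3-C6 drops to a single bond. C6-C2 rises to a double bond, and C2-N1 drops to a single bond. The product has a triazole ring of five atoms with no formal charge on any ring atom, and N3 now bears three bonds: to the benzene ring, to C6 and to N7.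

The two barriers are taken from the minimum at the reactant end of the path; one level serves throughout, B3LYP-D3(BJ)/def2-SVP, for geometries and harmonic frequencies too; free energies are for an ideal gas at 1 atm, 298.15 K; in this class one molecule passes through the saddle point. A Gibbs free energy of activation adds to the electronic barrier the changes in zero-point energy, thermal enthalpy and, times minus the temperature, entropy. In electronic energy the barrier is 7.8 kcal/mol, in free energy 8.4 kcal/mol: this step's correction comes to +0.6 kcal/mol. By itself the entropy term is +1.3 kcal/mol: on one molecule's way to the saddle point, translation and nearly all rotation stay as they were. Four in five of 38 counted steps of the class show a correction from +0.2 kcal/mol to +1.1 kcal/mol, median +0.8 kcal/mol; this step's correction lies inside that range. The rule to carry over: electronic barrier plus 0.8 kcal/mol gives the barrier in free energy, within 0.6 kcal/mol for at least four in five counted steps. Tried on this step: 7.8 kcal/mol and 0.8 kcal/mol add up to 8.6 kcal/mol; the calculation gives 8.4 kcal/mol: 0.2 kcal/mol off, inside the margin.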